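In `N#C[C:7]#[N+:4][O-:8].COC[C:1]#[N:5]>>COC[c:1]1[o:8][n:4][c:7](C#N)[n:5]1` two bonds have to be made, C7-N5 and O8-C1, and none is drawn as broken. The left-hand partner carries the three atoms C7, N4 and O8 in a row, with a formal positive charge on N4 and a formal negative charge on O8; C7 bears a cyano group that is still there in the product. The right-hand partner brings the triple bond between C1 and N5, and C1 bears the methoxymethyl group. The product holds a five-membered ring running through C1, O8, N4, C7 and N5. C7-N4 and N5-C1 are drawn as triple bonds on the left and as ring bonds on the right. The step drawn here, read from left to right, is a 1,3-dipolar cycloaddition of a nitrile oxide to a cyano group.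

At the saddle point the reacting atoms form a ring of five atoms. That saddle point and the minima on both sides were optimised at B3LYP-D3(BJ)/def2-SVP, in gas phase; PBE0-D3(BJ)/def2-SVP and ωB97X-D/6-311+G(d,p) enter as single points on those same geometries. How high is the barrier to this ring closure? How far does the number differ from one of these levels to the next? Unless something else is named, barriers are counted from the separated molecules and given in electronic energy, in the gas phase, at B3LYP-D3(BJ)/def2-SVP.

PBE0-D3(BJ)/def2-SVP keeps the basis set of the geometry and changes the functional. Set against B3LYP-D3(BJ)/def2-SVP, PBE0-D3(BJ)/def2-SVP//B3LYP-D3(BJ)/def2-SVP moves the barrier, counted from the separated molecules, by 0.1 kcal/mol: the two values count as about the same; both barriers are in electronic energy in the gas phase. The second single point changes functional and basis set in one move. Set against B3LYP-D3(BJ)/def2-SVP, ωB97X-D/6-311+G(d,p)//B3LYP-D3(BJ)/def2-SVP raises the barrier, counted from the separated molecules, by 3.8 kcal/mol; both barriers are in electronic energy in the gas phase.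

The barriers themselves come in the same order of levels. Reaching the saddle point costs a barrier that comes to 11.6 kcal/mol in electronic energy above the separated molecules at B3LYP-D3(BJ)/def2-SVP in the gas phase. The first single point on that structure gives a barrier that comes to 11.7 kcal/mol in electronic energy above the separated molecules at PBE0-D3(BJ)/def2-SVP//B3LYP-D3(BJ)/def2-SVP in the gas phase. The second single point gives a barrier that comes to 15.4 kcal/mol in electronic energy above the separated molecules at ωB97X-D/6-311+G(d,p)//B3LYP-D3(BJ)/def2-SVP in the gas phase.

Now the other end of the path, the ring product with its cyano group and its methoxymethyl group. For the whole step the calculation finds a reaction energy of -50.5 kcal/mol in electronic energy between the separate, relaxed molecules of the two sides at B3LYP-D3(BJ)/def2-SVP in the gas phase. On the same minima, the next level in the series gives a reaction energy of -58.7 kcal/mol in electronic energy between the separate, relaxed molecules of the two sides at PBE0-D3(BJ)/def2-SVP//B3LYP-D3(BJ)/def2-SVP in the gas phase. The series closes with a reaction energy of -54.4 kcal/mol in electronic energy between the separate, relaxed molecules of the two sides at ωB97X-D/6-311+G(d,p)//B3LYP-D3(BJ)/def2-SVP in the gas phase.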